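`C1C[C:7](=[O+:4][O-:9])C1`

The one bond you have to make in this step is C7-O9, and here is the step with its atom labels: `C1C[C:7](=[O+:4][O-:9])C1>>C1C[C:7]2(C1)[O:9][O:4]2`. You will find no bond drawn as broken, but you have a second bond to watch: C7-O4 drops to a single bond. The step drawn here, read from left to right, is a closure of a carbonyl oxide to a dioxirane.

Let us read the two structures slowly, as you would at the board. On the left stands `[O-:9][O+:4]=[C:7]1CCC1`. It holds a four-membered ring of carbon atoms, and three of those carbons are methylene groups. The fourth is C7. O4 is bonded to C7 and carries the formal positive charge. O9 is bonded to O4 and carries the formal negative charge. On the right stands `C1C[C:7]2(C1)[O:9][O:4]2`. It holds a three-membered ring and a four-membered ring, the two rings share one atom, and it carries no formal charges. That shared atom is C7, and O4 and O9 are both bonded to it. Both sides hold the same atoms, so you are watching one molecule with no partner.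

The drawing leaves open where the transition state lies and how high it stands. Two conventions, then, before we walk the path. For the energies, the level is B3LYP-D3(BJ)/def2-SVP in the gas phase and the energies are given in electronic energy, unless something else is named; a barrier is counted from the minimum at the reactant end of the path. For the bonds, the bond orders are of Wiberg's kind, in the IAO basis.

Start with C7 and O9, the two atoms of the new bond. 4% into the stretch of the path in which the bonds change, the electronic energy at B3LYP-D3(BJ)/def2-SVP in the gas phase stands at 19.6 kcal/mol above the minimum at the reactant end of the path; C7-O9 is 1.98 Å long (bond order 0.36).

Where does the transition state lie? The transition state comes at 7% of the stretch of the path in which the bonds change, and judged by how far the bond changes have come, the transition state is early.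

How high is the climb to it? The calculation gives a barrier in electronic energy above the minimum at the reactant end of the path at B3LYP-D3(BJ)/def2-SVP in the gas phase that comes to 19.6 kcal/mol. Right beside it stands a barrier in electronic energy above the minimum at the reactant end of the path at ωB97M-V/def2-TZVP//B3LYP-D3(BJ)/def2-SVP in the gas phase that comes to 16.8 kcal/mol.

Stay with C7-O9. At what point of the stretch has this bond come to the middle of its change? C7-O9 is half changed at 40% of the stretch of the path in which the bonds change. The path has a single stage.

Look at C7 and O9 one more time. 99% into the stretch of the path in which the bonds change, the electronic energy at B3LYP-D3(BJ)/def2-SVP in the gas phase stands at 10.7 kcal/mol below the minimum at the reactant end of the path; C7-O9 is 1.45 Å long (bond order 0.90). At 99% of that stretch the path is not yet at its end: the energy there lies 11.0 kcal/mol above the minimum at the product end of the path. The step carries a reaction energy in electronic energy between the minima at the two ends of the path at B3LYP-D3(BJ)/def2-SVP in the gas phase that comes to -21.7 kcal/mol.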